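How far apart do two kinds of calculation put the barrier of `[H]/[N:9]=[N+:6](\[C:2](C)=O)[CH2-:4]>>[H]/[N:9]=[N:6]/[CH2:4][C:2](C)=O`, and what can I carry from that to a next step of the same sort?

C4-C2 forms and C2-N6 breaks. Sorted by what happens to the bonds, this step stands with steps that start from one molecule, from a public data set, recomputed alike, in which likewise a carbon-carbon bond forms and a carbon-nitrogen bond breaks. For the class it counts which bonds change and which of them share an atom, nothing else in the molecule; no member has more than 10 non-hydrogen atoms.

Start with the reactant. N6 carries the formal positive charge and has three neighbours: N9 through a double bond, the methylene carbon C4, and the carbonyl carbon C2. C4 carries two hydrogens and the formal negative charge, so the two opposite charges sit on adjacent atoms. N9 bears one hydrogen. The part that changes its place is the acetyl unit, C2 with its methyl group and its carbonyl oxygen, and it passes between two neighbouring atoms within one molecule. At the saddle point C2, C4 and N6 form a three-membered ring, with N9 outside it. The product is a neutral open chain, and what is new in it is the link between the methylene carbon and the carbonyl carbon: C4 now bears the acetyl unit, and N6 is neutral, with N9 and C4 as its two neighbours.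

On geometries from B3LYP-D3(BJ)/def2-SVP throughout: electronic energies in the gas phase, with barriers from the minimum at the reactant end of the path. 27.5 kcal/mol at B3LYP-D3(BJ)/def2-SVP, 27.4 kcal/mol at ωB97M-V/def2-TZVP: this step's barrier moves by -0.1 kcal/mol between the two. That move has a median of +0.3 kcal/mol in its class (155 steps computed alike) and runs from -5.1 kcal/mol to +6.3 kcal/mol in eight of ten: this step lies inside that span. A small median move, +0.3 kcal/mol: the allowance is what to mind; for a next step of this class computed alike, add the class's median to its barrier at B3LYP-D3(BJ)/def2-SVP and allow 6.0 kcal/mol either way for the barrier at ωB97M-V/def2-TZVP: eight of ten or more of the counted steps lay inside. Taken as it is, this step's barrier at B3LYP-D3(BJ)/def2-SVP misses the one at ωB97M-V/def2-TZVP by 0.1 kcal/mol; once the median is added the distance is 0.4 kcal/mol (the sum: 27.8 kcal/mol): within the allowance; here the barrier at B3LYP-D3(BJ)/def2-SVP taken as it is lies nearer than the sum. This step is one of the 155 steps counted.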